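Look at the groups on the reacting atoms in `C[C:4](N)=[O:8].N#[C:6][O:7]N>>C[C:4](N)([O:8][C:6]#N)[O:7]N`. On the left you have acetamide: C4 carries a methyl group and an amino group and is doubly bonded to O8, and O8 has no other neighbour. Its partner is a derivative of hydroxylamine with a cyano group on the oxygen: C6 is the carbon of that cyano group, and O7 stands between C6 and an amino group. The bonds that change in this step: two carbon-oxygen bonds form, a carbon-oxygen bond breaks and a carbon-oxygen double bond becomes a single bond; the members of its class, steps that start from two molecules, drawn from a public data set and recomputed here, share this pattern. The sorting looks at the changing bonds and at which of them share an atom, at nothing beyond in the molecules; the members hold up to 10 non-hydrogen atoms. Now, which bonds are these, atom by atom? At the amide, C4-O8 drops to a single bond and C4-O7 forms, joining the amide carbon to the oxygen of the partner. At the cyano group, O7-C6 breaks and O8-C6 forms. What do you see at the saddle point? There the reacting atoms C4, O8, C6 and O7 form a ring of four atoms. And what is new in the product? You now find two oxygens on C4, next to its methyl and amino groups. O8 bears the cyano group, and O7 links C4 to the amino group of the partner. On geometries from B3LYP-D3(BJ)/def2-SVP throughout: electronic energies in the gas phase, with barriers from the separated molecules. At M06-2X/def2-TZVP this step's barrier is 44.3 kcal/mol, at ωB97M-V/def2-TZVP 43.1 kcal/mol: a move by -1.2 kcal/mol. Among the 102 steps of its class computed alike the median move is -2.1 kcal/mol; between -3.4 kcal/mol and -1.1 kcal/mol lie eight of ten: this step lies inside that span. What carries over to a next step computed alike is the barrier at M06-2X/def2-TZVP plus the class's median, with an allowance of 1.3 kcal/mol, as an estimate of the barrier at ωB97M-V/def2-TZVP: of the steps counted, eight of ten or more bear that out. If nothing is added, this step's barrier at M06-2X/def2-TZVP is 1.2 kcal/mol off the one at ωB97M-V/def2-TZVP; once the median is added the distance is 0.9 kcal/mol (the sum: 42.2 kcal/mol): within the allowance. The 102 steps counted include this step.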